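`CC(C)O[C:5]1=[C:1](C(F)(F)F)[N:6](C)[C:3](=[O:7])[C:2]1=O`

A trifluoromethyl group sits on C1, an isopropoxy group on C5 and a methyl group on N6, while C3 and C2 are both carbonyl carbons: `CC(C)O[C:5]1=[C:1](C(F)(F)F)[N:6](C)[C:3](=[O:7])[C:2]1=O>>CC(C)O[C:5](/[C:1](C(F)(F)F)=[N:6]/C)=[C:2]=O.[C-:3]#[O+:7]`. The step drawn here, read from left to right, is a loss of carbon monoxide from a pyrrole-2,3-dione to an imidoylketene. The starting molecule is a five-membered ring made of C5, C1, N6, C3 and C2, with a carbon-carbon double bond between C5 and C1. C3 is an amide carbonyl carbon, bonded to N6 and double-bonded to O7. C2 is a ketone carbonyl carbon with C3 on one side and C5 on the other. Two bonds break, N6-C3 and C3-C2, and both of them are bonds to C3. The ring opens at those two places, and C3 departs with O7 as carbon monoxide. That small molecule is drawn with a triple bond between C3 and O7, a negative formal charge on C3 and a positive one on O7. In the open chain, N6-C1 rises to a double bond, which makes N6 an imine nitrogen carrying its methyl group. C5-C1 drops to a single bond. C2-C5 rises to a double bond, and C2 becomes the middle carbon of the ketene, with a double bond to its oxygen on one side and a double bond to C5 on the other. C5 is the end carbon of that ketene, bonded to the isopropoxy oxygen and to C1. C1 is the imine carbon, bonded to the trifluoromethyl group. Barriers are told in electronic energy, at B3LYP-D3(BJ)/def2-SVP; every structure stays as optimised in the gas phase; a solvent model changes the energy alone; each barrier stands above the reactant at its lowest located minimum. The barrier of this step is 52.8 kcal/mol in the gas phase, 56.1 kcal/mol in a conductor-like polarizable continuum model of acetonitrile; that makes a shift of +3.3 kcal/mol. Looking at all 245 counted steps of this class, the median of the shifts is +5.1 kcal/mol, and +4.0 kcal/mol to +6.0 kcal/mol is the span of eight in ten; this step, itself counted, lies below that span. Turning to a further step of this class, the barrier in the gas phase plus 5.1 kcal/mol serves as the estimate of the one in the conductor-like model of acetonitrile, the margin being 1.1 kcal/mol (so far does the span reach from its median); the margin is as wide as the shift scatters in the class and says nothing of a model's accuracy. With this step's own numbers the rule reads 52.8 kcal/mol plus 5.1 kcal/mol, or 57.9 kcal/mol; the barrier computed in the conductor-like model of acetonitrile is 56.1 kcal/mol; the two lie 1.8 kcal/mol apart, outside the margin; without the 5.1 kcal/mol of the rule the gap is 3.3 kcal/mol.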